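Take the drawing first: `c1ccccc1/C=C/Cc1ccc(c([c:8]1[O-:5])OC)OC.C[CH2:2][Br:6]>>COc1c(ccc([c:8]1[O:5][CH2:2]C)C/C=C/c1ccccc1)OC.[Br-:6]`. O5 carries the negative charge and sits on ring carbon C8. One ring neighbour of C8 bears a methoxy group, and the other bears a methylene group linked to an alkene that ends in a phenyl group. C2, on the other partner, is a methylene carbon bearing a methyl group and Br6. Between the two sides of the drawing, O5-C2 forms and C2-Br6 breaks.

In kind, the step is a substitution of halide by an aryloxide.

How high is the barrier of this one step, and how many honest figures can a chemist quote for it? Which kind of energy goes with each figure, and from where is each one counted?

To begin with the plainest figure, the measure is gas-phase electronic energy, from the separated molecules, if nothing else is said. A neural network potential named OrbMol v2 gave both geometries and energies. On that footing the step carries a 2.2 kcal/mol barrier in electronic energy above the isolated molecules. The path started from one starting conformer.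

Now the kind of energy, and the figure a synthetic chemist tends to reach for. The treatment of low modes after Grimme places each vibration's entropy between that of a harmonic oscillator and that of a free rotor, with softer vibrations closer to the rotor, while zero-point energy and enthalpy stay harmonic. With that treatment the same saddle point shows a 14.7 kcal/mol barrier in free energy (low modes after Grimme, 1 atm and 298 K) above the separate molecules. The barrier measured from the isolated molecules climbs by 12.5 kcal/mol once free energy is used instead of electronic energy.

Where is the count to begin? The substrate and the bromoethane can be taken as separate molecules, or as the pair they form. The pair gives a 14.9 kcal/mol barrier in electronic energy above the two partners' complex. The electronic barrier is 12.7 kcal/mol higher from the complex of the two partners than from the separated molecules. The same pair also carries a 15.4 kcal/mol barrier in free energy above the complex of the two partners. The potential imitates ωB97M-V with def2-TZVPD.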